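Trust the drawing before anything else: `C[C:4](C)=[O+:5][O-:3].FC(F)CC[SH:7]>>C[C:4](C)([O:5][OH:3])[S:7]CCC(F)F`. On the left, C4 carries two methyl groups and a double bond to O5, which bears the formal positive charge, and O5 is joined to O3, which bears the formal negative charge. On the other partner, S7 carries H7 and a chain of two methylene groups capped by a difluoromethyl end.

As drawn, from left to right, this step is an addition of the S-H bond of a single thiol molecule across a carbonyl oxide, computed in the gas phase.

Compare the two sides and the changes can be listed. C4-S7 forms. O3-H7 forms. S7-H7 breaks. C4-O5 drops to a single bond. On the right, C4 holds S7, O5 and both methyl groups, and the former H7 is bonded to O3. H7 leaves S7 for O3, and S7 goes to C4. The drawing says nothing of the path between the two sides. For that, only the calculation will do.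

The level is B3LYP-D3(BJ)/def2-SVP in the gas phase, the energies are given in electronic energy and a barrier is counted from the complex of the two partners, unless something else is named. The bond orders are of Wiberg's kind, in the IAO basis.

Where do S7, H7, O3 and C4 stand near the start of the stretch in which the bonds change? 2% into the stretch of the path in which the bonds change, the electronic energy at B3LYP-D3(BJ)/def2-SVP in the gas phase stands at 3.0 kcal/mol above the complex of the two partners; C4-S7 is 2.94 Å long (bond order 0.08), O3-H7 is 1.87 Å long (0.09), S7-H7 is 1.38 Å long (0.88).

Where, on that same stretch, is the transition state? The transition state lies at 32% of the stretch of the path in which the bonds change. And how high is it? The calculation gives a barrier of 4.7 kcal/mol in electronic energy above the complex of the two partners at B3LYP-D3(BJ)/def2-SVP in the gas phase. Beside that stands a barrier of 6.4 kcal/mol in electronic energy above the complex of the two partners at ωB97M-V/def2-TZVP//B3LYP-D3(BJ)/def2-SVP in the gas phase.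

How much of the change in C4-S7, O3-H7 and S7-H7 has happened at that saddle point? The three forming and breaking bonds have made 25% of their change in bond order at the transition state, on average: by that measure (under 40% early, over 60% late) it is early; where it lies on the way, in per cent of the stretch, is another measure. What of O3-H7 and S7-H7, the two bonds to H7: is one further along there? O3-H7 and S7-H7 are about equally far along at the transition state. Does that pairing last over the whole path, or do these two bonds change one after the other? Along the path O3-H7 and S7-H7 change together. Then C4-S7, the other new bond: by what point has it reached the halfway mark of its change? C4-S7 has made half of its change by 43% of the stretch of the path in which the bonds change. As for the overall form, the path has a single stage.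

Then turn back to C4-S7, O3-H7 and S7-H7 beyond the saddle point. 99% into the stretch of the path in which the bonds change, the electronic energy at B3LYP-D3(BJ)/def2-SVP in the gas phase stands at 23.7 kcal/mol below the complex of the two partners; C4-S7 is 1.99 Å long (bond order 0.87), O3-H7 is 0.99 Å long (0.78), S7-H7 is 2.19 Å long (0.10). The point at 99% of that stretch is not the path's end: its energy stands 4.0 kcal/mol above the minimum at the product end of the path. The step has a reaction energy that comes to -27.7 kcal/mol in electronic energy between the minima at the two ends of the path at B3LYP-D3(BJ)/def2-SVP in the gas phase.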